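How well can someone guess the barrier and the transition state of this loss of carbon dioxide from the structures alone?

Let us go slowly, and begin with what the forecaster had in front of it. It could see the structures on both sides, the list of bonds that change, the level and the medium. It could see no energy, no length and no bond order from the calculation, and it had no view of the saddle point. You should start from the same place, so here is the step as drawn: `O=[C:4]1[CH2:7][CH:8]=[C:9](c2ncco2)[C@H:2](c2ccccc2)[O:6]1>>O=[C:4]=[O:6].c1ccc(/[CH:2]=[C:9](/c2ncco2)[CH:8]=[CH2:7])cc1`.

As drawn, from left to right, this step is a retro-hetero-Diels-Alder loss of carbon dioxide from a 3,6-dihydro-2-pyranone to a diene.

Now read the drawing atom by atom. The six-membered ring runs through C4, C7, C8, C9, C2 and O6. C4 carries the carbonyl oxygen and is also bonded to O6, so it already holds both oxygens of the departing molecule. C7 is the methylene group between C4 and C8. C2 carries the phenyl group, and C9 carries the oxazole ring. Two bonds break, C7-C4 and C2-O6. C7-C8 rises to a double bond, and C9-C2 rises to a double bond. O6-C4 rises to a double bond as well, and C8-C9 drops to a single bond. The chain of C2, C9, C8 and C7 stays behind as the diene, with the phenyl group and the oxazole ring on its new C2-C9 double bond.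

Next, let us follow the forecaster, one question at a time. The forecaster reasoned that driving carbon dioxide out of this ring should be thermally demanding but accessible. It reasoned that conjugation with the phenyl group and the oxazole ring should lower the cost. The forecaster expected the two breaking bonds to differ. It reasoned that the benzylic C2-O6 should stretch further than C7-C4. The forecaster thought that the phenyl group should support whatever character developed at C2. It also thought that O6 should make a good leaving end. The forecaster judged C7-C4 to be an ordinary bond to the carbonyl carbon with no special help. The forecaster expected both bonds to stop short of separation at the saddle point, and it pictured a central transition state.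

With that reasoning on the table, we can open the calculation. The level is B3LYP-D3(BJ)/def2-SVP in the gas phase and the energies are given in electronic energy, unless something else is named; a barrier is counted from the minimum at the reactant end of the path.

How high does the path climb? The calculation gives a barrier of 38.2 kcal/mol in electronic energy above the minimum at the reactant end of the path at B3LYP-D3(BJ)/def2-SVP in the gas phase. The blind forecast of 34.0 kcal/mol for the barrier in electronic energy above the minimum at the reactant end of the path at B3LYP-D3(BJ)/def2-SVP in the gas phase lies 4.2 kcal/mol under the calculated value.

The step as a whole carries a reaction energy in electronic energy between the minima at the two ends of the path at B3LYP-D3(BJ)/def2-SVP in the gas phase that comes to -0.6 kcal/mol. The path has a single stage.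

Now take the two breaking bonds, since you can picture lengths most easily. The ring holds C7-C4 at 1.52 Å at the reactant end of the path and C2-O6 at 1.44 Å.

The optimised saddle point has C7-C4 at 1.80 Å at the transition state. The forecast of 2.00 Å for C7-C4 is 0.20 Å longer than the calculated value.

On the oxygen side the same structure shows C2-O6 at 2.22 Å. The forecast of 2.15 Å for C2-O6 is 0.07 Å shorter than the calculated value and counts as a hit.

A second measure comes next, and it helps to define it with care. By bond order is meant the Wiberg bond order in the IAO basis, by charge the IAO charge.

Start with the remaining bonds of the ring, where the structure has C7-C8 with a bond order of 1.32 at the transition state, C9-C2 with a bond order of 1.33 and O6-C4 with a bond order of 1.52. Beside them stands C8-C9 with a bond order of 1.38.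

Of the two breaking bonds, the saddle point shows C7-C4 with a bond order of 0.58 and C2-O6 with a bond order of 0.24. C7-C4 has covered 39% of the way to its product bond order, and C2-O6 has covered 74% of the way to its product bond order. On average the two breaking bonds stand at 57% of their change in bond order, and the structure has a synchronicity of 0.69 at the transition state. The blind forecast that the transition state would be central holds: the transition state is central. On the same geometries the more reliable ωB97M-V/def2-TZVP gives this step a barrier of 45.8 kcal/mol.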